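`C[Si](C)(C)C[C@:5]1(C)[CH:8]=[CH:1][O:3]1`

C5 carries two groups: a methyl group and a methylene that bears a trimethylsilyl group. The silicon stands one carbon away from C5 and has three methyl groups of its own. C5 is a stereocentre as drawn, and its two ring neighbours are O3 and C8. C8 and C1 each carry one hydrogen and no other group. The whole change is drawn here: `C[Si](C)(C)C[C@:5]1(C)[CH:8]=[CH:1][O:3]1>>C[Si](C)(C)C/[C:5](C)=[CH:8]/[CH:1]=[O:3]`. The reactant is a ring of four atoms, one oxygen and three carbons, with one double bond between two of the carbons. O3 has two bonds, one to C5 and one to C1, and its bond to C1 makes it the oxygen of an enol ether. In the reaction O3-C5 breaks and the ring opens. C1-C8 drops to a single bond, while C8-C5 and O3-C1 each rise to a double bond. The product is an open chain. What is new in it is an aldehyde group at C1 and a carbon-carbon double bond at C5, drawn in the (E) form, and C5 is no longer a stereocentre.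
The numbers of 54 reactions of our own computing, each, as drawn, a four-electron ring opening of a 2H-oxete, stand together on a card (a summary in numbers, counted over reactions of one class) of this reaction's class; without exception they start from a 2H-oxete with two groups, at least one of them a methyl group; where a reaction has more than one path, the card counts the one that forms the new stereogenic double bond in the (E) form; each holds 10 to 16 non-hydrogen atoms in all. Energies are electronic energies at ωB97M-V/def2-TZVP//B3LYP-D3(BJ)/def2-SVP in the gas phase; a barrier counts from the minimum at the reactant end of the path. The card's barriers: median 24.9 kcal/mol; eight in ten from 18.9 kcal/mol to 26.8 kcal/mol. As an estimate for a member left out, the median of the others has a mean absolute error of 2.8 kcal/mol; for 56% of the members it lies within two kcal/mol. Left out in its turn, this reaction is given 24.9 kcal/mol. The calculation on this reaction itself puts the barrier at 18.2 kcal/mol. That lies under the lower end of the span of the card's middle eight tenths. The estimate came out 6.7 kcal/mol too high, a miss larger than the card's mean error of 2.8 kcal/mol. At the saddle point, the card has O3-C5 between 1.96 Å and 2.07 Å in eight of ten reactions and estimates 1.98 Å; calculated: 2.06 Å.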